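Notes to self, structures first: `COC(=O)C[CH-:2][S@+:8](C)[CH:6](C)[CH3:4]>>COC(=O)C[CH2:2][S:8]C.C[CH:6]=[CH2:4]`. C2 carries the negative charge and is bonded to S8, which carries the positive charge. C2 also bears a methylene group that leads on to the ester group. S8 holds a methyl group and C6. C6 bears C4 and a further methyl group, and H4 sits on C4.

The step drawn here, read from left to right, is an alpha',beta elimination of a free sulfonium ylide over five centres, the ylide carbon taking the beta hydrogen, giving an alkene and a sulfide.

Bond by bond, H4-C2 forms, H4-C4 breaks, C6-S8 breaks, and C4-C6 rises to a double bond.

How hard should that be? From the structures one would expect a hydrogen transfer inside a small ring to be well organised. Departure from the positively charged sulfur should also be easy. The methyl carbon giving up H4 should gain no special stabilisation in the developing alkene. The forecaster mistakenly judged the ylide carbon a rather weak base (cut off from the ester by the methylene group, it is a strong one), so pulling a hydrogen off an unactivated methyl was expected to cost real energy.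

For the whole step, the forecaster pictured a reactant with separated charges and two neutral closed-shell products. Neutralising those charges was expected to dominate, and the step should run downhill.

Now the energies. The level is ωB97M-V/def2-TZVP//B3LYP-D3(BJ)/def2-SVP in the gas phase, the energies are given in electronic energy and a barrier is counted from the reactant at its lowest located minimum, unless something else is named. The calculation places the saddle point at a 21.9 kcal/mol barrier at ωB97M-V/def2-TZVP//B3LYP-D3(BJ)/def2-SVP in the gas phase, in electronic energy, above the reactant at its lowest located minimum. The blind forecast of 26.0 kcal/mol for the barrier in electronic energy above the reactant at its lowest located minimum at ωB97M-V/def2-TZVP//B3LYP-D3(BJ)/def2-SVP in the gas phase came out 4.1 kcal/mol too high.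

The count can start from a second place, the structure that the path itself reaches on the reactant side. The same saddle point then has a 20.5 kcal/mol barrier at ωB97M-V/def2-TZVP//B3LYP-D3(BJ)/def2-SVP in the gas phase, in electronic energy, above the minimum at the reactant end of the path.

Next, the method, with the structures left alone. Keeping the structures of the saddle point and of the minima on both sides as B3LYP-D3(BJ)/def2-SVP gave them, the barrier in electronic energy above the reactant at its lowest located minimum in the gas phase is 14.4 kcal/mol at B3LYP-D3(BJ)/def2-SVP, 14.9 kcal/mol at B3LYP-D3(BJ)/6-31G(d), 18.5 kcal/mol at ωB97X-D/6-311+G(d,p) and 21.9 kcal/mol at ωB97M-V/def2-TZVP. Two comparisons go against the level that made the geometries. In the first, from B3LYP-D3(BJ)/def2-SVP to B3LYP-D3(BJ)/6-31G(d)//B3LYP-D3(BJ)/def2-SVP the barrier, counted from the reactant at its lowest located minimum, moves by 0.5 kcal/mol: the two values count as about the same; both barriers are in electronic energy in the gas phase. In the second, from B3LYP-D3(BJ)/def2-SVP to ωB97X-D/6-311+G(d,p)//B3LYP-D3(BJ)/def2-SVP the barrier, counted from the reactant at its lowest located minimum, rises by 4.1 kcal/mol; both barriers are in electronic energy in the gas phase.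

Continuum solvent comes last, and three comparisons are on hand. First, at B3LYP-D3(BJ)/def2-SVP, in electronic energy, a conductor-like polarizable continuum model of acetonitrile in place of the gas phase lowers the barrier, counted from the reactant at its lowest located minimum, by 1.1 kcal/mol. Second, at B3LYP-D3(BJ)/def2-SVP, in electronic energy, a conductor-like polarizable continuum model of toluene in place of the gas phase moves the barrier, counted from the reactant at its lowest located minimum, by 0.6 kcal/mol: the two values count as about the same. Third, at B3LYP-D3(BJ)/def2-SVP, in electronic energy, the SMD (solvation model based on density) continuum model of toluene in place of the gas phase lowers the barrier, counted from the reactant at its lowest located minimum, by 1.2 kcal/mol.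

That leaves where the step leads. The path has a reaction energy of -30.4 kcal/mol at ωB97M-V/def2-TZVP//B3LYP-D3(BJ)/def2-SVP in the gas phase, in electronic energy, between the minima at the two ends of the path. It also has a reaction energy of -33.7 kcal/mol at B3LYP-D3(BJ)/def2-SVP in the gas phase, in electronic energy, between the minima at the two ends of the path. The two sides show a reaction energy of -26.2 kcal/mol at ωB97M-V/def2-TZVP//B3LYP-D3(BJ)/def2-SVP in the gas phase, in electronic energy, between the separate, relaxed molecules of the two sides. As for the energy of the whole step, the blind forecast of -32.0 kcal/mol for the reaction energy in electronic energy between the separate, relaxed molecules of the two sides at ωB97M-V/def2-TZVP//B3LYP-D3(BJ)/def2-SVP in the gas phase came out 5.8 kcal/mol too low.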